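`Brc1ccc([C:2]([CH:8]=[C:3]=[O:5])=[O:7])cc1.C[C:1]#[CH:9]>>C[c:1]1[c:3](=[O:5])[cH:8][c:2](-c2ccc(Br)cc2)[o:7][cH:9]1`

`COc1cccc([C:2](=[O:7])[CH:8]=[C:3]=[O:5])c1.C[C:1]#[CH:9]>>COc1cccc(-[c:2]2[o:7][cH:9][c:1](C)[c:3](=[O:5])[cH:8]2)c1`

Each of the two reactions drawn here, read from left to right, is a [4+2] cycloaddition of an alpha-oxoketene with an alkyne to a 4H-pyran-4-one.

What stays the same in both reactions is the alkyne, propyne, and the reacting stretch of the ketene partner. In propyne, C1 carries the methyl group and C9 carries the terminal hydrogen. In the ketene partner, O5 sits on C3, C3 is double-bonded to C8, C8 carries one hydrogen and is bound to C2, and C2 holds the ketone oxygen O7.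

For both the 4-bromophenyl member and the 3-methoxyphenyl member, two bonds form: O7-C9 and C3-C1. No link between two atoms is lost in the drawing; the old bonds change their order. O7-C2 drops to a single bond, C8-C3 drops to a single bond, C2-C8 rises to a double bond, and C9-C1 drops to a double bond.

The one group that changes is the aryl group on C2. The 4-bromophenyl member has bromine three ring bonds from the benzene carbon bound to C2. The 3-methoxyphenyl member has a methoxy group two ring bonds from that carbon. C2 takes part in neither new bond, but it is bonded to O7, which does, so the aryl group sits next to an atom that gains a bond.

Each product is a six-membered ring of O7, C2, C8, C3, C1 and C9, with O5 as the ketone oxygen on C3, the methyl group on C1 and the aryl group still on C2.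

The zero of both barriers is the separated molecules; both kinds of energy rest on the geometries computed at B3LYP-D3(BJ)/def2-SVP, and the harmonic frequencies are computed there too; the level B3LYP-D3(BJ)/def2-SVP and the gas phase apply to every barrier here; which barrier is the lower is said only for gaps over 1.0 kcal/mol; 298.15 K and 1 atm, ideal gas, are the conditions of the free energies; two freely moving molecules have become one body at the saddle point, which trades translation and rotation for vibration, and the free energy counts this trade where the electronic energy does not.

The 4-bromophenyl member's barrier stands at 16.3 kcal/mol and the 3-methoxyphenyl member's at 17.5 kcal/mol in electronic energy; the gap is 1.2 kcal/mol, and the lower barrier is the 4-bromophenyl member's.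

The barriers in free energy are 29.1 kcal/mol for the 4-bromophenyl member and 30.0 kcal/mol for the 3-methoxyphenyl member; with 0.9 kcal/mol between the two, the barriers are too close to call.

The 4-bromophenyl member's barrier moves by +12.8 kcal/mol from electronic energy to free energy, the 3-methoxyphenyl member's by +12.5 kcal/mol; the 3-methoxyphenyl member's barrier less the 4-bromophenyl member's makes a gap of +1.2 kcal/mol before the change and of +0.9 kcal/mol after, a move of 0.3 kcal/mol.

With 299 pairs of 216 reactions of this class counted, the same change of the kind of energy moves a barrier by 12.7 kcal/mol in the median and a pair's gap by 0.5 kcal/mol, sizes without sign; eight of ten gaps move by 0.8 kcal/mol or less; of the 196 pairs whose gap is called in electronic energy, the order in free energy is the same in 170, the reverse in none and too close to call in 26; this pair is among those counted.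

Turning to a further pair of the class, the gap in electronic energy stands for the gap in free energy, give or take 0.8 kcal/mol in eight cases of ten; a barrier by itself moves by 12.7 kcal/mol in the median, at least twice as far as a gap (0.5 kcal/mol); the 0.8 kcal/mol comes from the spread of the gaps' moves and says nothing of the error of the harmonic treatment.

This pair's gap moves by 0.3 kcal/mol, within the allowance of 0.8 kcal/mol; the pair's order, called in electronic energy, comes too close to call in free energy.

How often such an estimate holds was counted on some computed cases of the class; for further cases it may hold less often.

B3LYP-D3(BJ)/def2-SVP puts the electronic barriers too low: on the same geometries ωB97M-V/def2-TZVP gives 24.5 kcal/mol for the 4-bromophenyl member and 25.8 kcal/mol for the 3-methoxyphenyl member.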